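In `C=C[C:7]([CH:1]=[CH2:8])=[O:5].C1[CH:6]=[CH:9]1>>C=C[C:7]1=[CH:1][CH2:8][C@@H:6]2C[C@@H:9]2[O:5]1`, C8-C6 and O5-C9 form, while C8-C1, C7-O5 and C6-C9 each drop to a single bond and C1-C7 rises to a double bond. The step drawn here, read from left to right, is a hetero-Diels-Alder reaction of a heterodiene with an alkene. The first molecule on the left is divinyl ketone: the carbonyl carbon C7 bears O5 and two vinyl groups. One of these vinyl groups reacts, with C1 attached to C7 and C8 as its terminal methylene carbon. The second molecule is cyclopropene, a three-membered ring with C6 and C9 as its two alkene carbons, each bearing one hydrogen, and a methylene group as its third corner. The product is a single bicyclic molecule. Its six-membered ring runs O5, C7, C1, C8, C6, C9 and shares one edge with the three-membered ring. C7 bears the remaining vinyl group, and C6 and C9 are stereocentres.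

The geometries come from B3LYP-D3(BJ)/def2-SVP and stay the same at both levels; by reaction energy is meant the difference between the separate, relaxed molecules of the two sides; the energies are electronic, in the gas phase. At B3LYP/def2-SVP this step's reaction energy is -53.0 kcal/mol; at B3LYP-D3(BJ)/def2-SVP it is -58.7 kcal/mol: the reaction energy shifts by -5.7 kcal/mol. Among the 174 steps counted for this class, the shift has its median at -6.8 kcal/mol; -8.8 kcal/mol to -5.6 kcal/mol holds eight of ten; among those counted, this step lies inside that span. With a further step of this class in hand, take 6.8 kcal/mol off its reaction energy at B3LYP/def2-SVP to estimate the one at B3LYP-D3(BJ)/def2-SVP, give or take 2.0 kcal/mol, that span's farthest reach from its median; it is the shift's spread that the margin measures: how near either level comes to the true value is another matter. Worked on this step, -53.0 kcal/mol less 6.8 kcal/mol makes -59.8 kcal/mol; at B3LYP-D3(BJ)/def2-SVP the calculation gives -58.7 kcal/mol, 1.1 kcal/mol away, inside the margin.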